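Begin with the drawn structures: `N(C(=O)/[CH:1]=[CH:3]/C1=C(Cl)c2c(cccc2)CC1)CCCC(OC)=O.[CH:8]1[CH:9]=[CH:4]C[CH:6]=1>>C1(Cl)c2ccccc2CCC=1[C@@H:3]1[C@H:1]([C@@H:6]2[CH:8]=[CH:9][C@H:4]1C2)C(NCCCC(=O)OC)=O`. What do you see? The substrate has a double bond between C1 and C3. C1 carries the amide carbonyl, and C3 carries a chlorinated ring alkene. The cyclopentadiene has its double bonds at C4-C9 and C8-C6, with C4 and C6 at the ends of that unit. Which bonds must change? C3-C4 and C1-C6 form, C1-C3, C4-C9 and C8-C6 each drop to a single bond, and C9-C8 turns into a double bond. The reaction is a Diels-Alder reaction.

What can you say before any number? The forecaster was given the drawings, the changing bonds, the method and the questions, and no number. The forecaster reasoned that the amide would be only a modest acceptor because its nitrogen lone pair would compete with the carbonyl group. The forecaster judged that pyramidalizing C3 would lose part of the conjugation of the alkenyl group. The forecaster concluded that this alkene should react less readily than a simple acrylate. Some binding between the two molecules should also be lost at the top of the climb. The forecaster inferred its barrier from these points.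

And the two new bonds? The forecaster reasoned that the carbonyl group would polarize the alkene and make C3 the more electrophilic end. It reasoned that C3 would bond earlier, with negative charge on C1 stabilized by the amide. The alkenyl group on C3 should pull the other way, and its size should keep C4 further off. The forecaster expected mild asynchrony, with C3-C4 the shorter forming bond and C1-C6 the longer one.

Now to the calculation. The source of the geometries and energies is OrbMol v2, a neural network potential. The potential approximates ωB97M-V/def2-TZVPD. A small network taught on similar steps at the potential's target DFT level corrected geometries and energies alike. Note one convention: barriers count from the two partners' complex, as gas-phase electronic energy. How high is the barrier? The calculation shows an activation barrier of 18.3 kcal/mol. The blind forecast of 19.0 kcal/mol for the barrier was 0.7 kcal/mol too high. What about the product? The step has a reaction energy that comes to -19.9 kcal/mol, from the first minimum to the last. One arrangement and conformer of the partners was followed, and a lower one is not ruled out.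

Now look at the bonds themselves. GFN2-xTB supplied the Wiberg bond orders and the charges. The two new bonds show C3-C4 with a bond order of 0.29 at the transition state and C1-C6 with a bond order of 0.35. The three bonds drawn double in the reactants come in with C1-C3 with a bond order of 1.41, C4-C9 with a bond order of 1.46 and C8-C6 with a bond order of 1.44. And the bond between the two inner carbons of the cyclopentadiene? It has C9-C8 with a bond order of 1.41.

What do the new bonds measure on the product side? You read a C3-C4 distance of 1.57 Å at the end of the path and a C1-C6 distance of 1.57 Å at the product end of the path. And at the transition state? C3-C4 at the saddle, 2.24 Å, is longer than C1-C6, 2.15 Å. The blind guess of 2.17 Å for C3-C4 in the transition structure was 0.07 Å too short. As for C1-C6, the guess of 2.31 Å for C1-C6 came out 0.16 Å too long. The carbonyl group on the alkene lies away from the diene (exo), and the other approach is not told here.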